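Here is my molecule: `c1cc(C)ccc1S(=O)(=O)N1[C@@H:5]([CH:3]2[CH2:7][CH2:2][CH2:1][CH2:6][CH2:4]2)C=C(Br)CC1`. I start at the methyl group on the benzene ring. Opposite it sits the sulfonyl group. Its sulfur holds a ring nitrogen. That nitrogen belongs to a six-membered ring with a double bond and a bromine. I walk on to C5, the ring carbon bonded to the nitrogen. C5 is bonded to C3, and there I reach the moving part: the saturated six-membered ring C3-C4-C6-C1-C2-C7. No bond forms or breaks: this is a cyclohexane ring moving out of its chair. That ring is my whole subject, and everything else rides along. A neural network potential named OrbMol v2 gave both energies and geometries.

The forecaster began from the parent ring, an ordinary saturated carbocycle, and took its chair-to-twist-boat profile as the baseline. With the branched group equatorial at C3 and free of axial crowding, the start looked like a clean, deep minimum. On the way out the ring had to pass a half-chair-like geometry with several eclipsed torsions, but it could choose which stretch to flatten and keep C3 away from it, leaving only a small penalty that the loosening of contacts with the sulfonamide partly offset. In the twist-boat, C3 could take a pseudo-equatorial site, which spared C5 the flagpole contacts. The forecaster therefore placed the end point near the parent value, perhaps a little below it, as gauche strain of the branched group in the chair was partly released. The sulfonyl group and the bromine seemed too remote to matter electronically.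

Now the calculation. In the chair, C5 on C3 is equatorial. The ring begins as a chair and finishes as a twist-boat. The ring's puckering amplitude reads 0.59 Å in the transition structure, against 0.58 Å in the chair and 0.79 Å in the twist-boat. The scale is gas-phase electronic energy, from the first minimum, where nothing else is named. The path passes a saddle point 11.2 kcal/mol above the start in electronic energy. The path was traced from one initial conformer. The forecast of 10.9 kcal/mol for the barrier in electronic energy proved 0.3 kcal/mol too low. I also note 11.0 kcal/mol as the free energy of activation at 298 K (low modes treated after Grimme). The potential approximates ωB97M-V in def2-TZVPD. Now I turn to the end of the path. The second minimum sits 5.8 kcal/mol above the first in electronic energy. The guess for the end minus the start in electronic energy, 5.6 kcal/mol, was 0.2 kcal/mol too low. In free energy at 298 K the end lies at 5.7 kcal/mol against the start. I write down 5.4 kcal/mol in electronic energy for the reverse step. The opposite chair lies beyond this step and was not calculated.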